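I begin with the rings. A six-membered ring with three nitrogen atoms shares a bond with a five-membered ring with two nitrogen atoms, and one nitrogen atom sits at the fusion. A benzene ring hangs from the five-membered ring by a single bond.

`CCCN(CCC)c1nc(C)[n:6][c:3]2n1n[c:5]([CH3:4])[c:1]2-[c:2]1[c:7]([Cl:8])cc(Cl)c[cH:10]1`

The six-membered ring carries a methyl group and a dipropylamino group, both away from that single bond. The benzene ring carries two chlorine atoms. One of them sits opposite C2, on the line of the bond, and stays in place during the spin. The moving part is C2-C1. I hold the fused rings still and let the benzene ring spin. The first and last drawings are alike.

No bond forms or breaks: this is a biaryl-type turn through the plane.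

I walk round the axis and read its neighbours. Of the four atoms beside the axis, C5 bears a methyl group, C3 belongs to a fused ring, C7 bears a chlorine and C10 bears a hydrogen.

The drawing leaves me with questions. Which atoms meet as the benzene ring sweeps through the plane of the fused rings? How far apart do they stay? Does the axis stretch on the way? Does the angle at C1 open? How tall is the barrier, and are the two ends level?

I follow one passage. In the flat form C7 lines up with C3, and C10 with C5. A second flat form, C7 beside C5, was left out.

N6 is a ring atom bonded to C3. H4 sits on the carbon attached to C5. I keep both in view.

I take the turn first. At the start the twist about C2-C1 is about 60°, at the saddle point 1°, at the end about 65°. At the saddle point the dihedral angle C7-C2-C1-C5 comes to -179°.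

I go to the side of C7 and C3. The nearest approach on that side is Cl8···N6 at 2.85 Å.

I cross to the side of C10 and C5. The nearest approach on that side is H10···H4 at 1.95 Å.

Now the hinge itself. C2-C1 goes from 1.47 Å at the start to 1.50 Å at the saddle point and to 1.47 Å at the end. The angle C2-C1-C5 is 128° at the start, 125° at the saddle point and 128° at the end.

Energies come last.

Energies are electronic, for the gas phase, and a barrier counts from the starting minimum.

OrbMol v2 mimics ωB97M-V/def2-TZVPD; it is a neural network potential and no DFT calculation; only one starting conformer was followed.

The turn crosses a saddle point 15.6 kcal/mol above the start. Start and end differ by 0.1 kcal/mol and count as level.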